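What can be trusted before any calculation? Only the drawing. The reactant is `C#C/[C:3](=[N:9]/[OH:1])[CH3:8]`. C3 carries the alkyne group and the methyl carbon C8, and it is double-bonded to N9. N9 carries O1, and O1 carries the hydroxyl hydrogen H1. H8 is one of the three hydrogens on C8. The two hydrogens to watch are H1 and H8, and the chain between them runs through C8, C3, N9 and O1.

Which bonds must change? This reactant has two channels, and each has to be read on its own. Channel 1 is drawn as `C#C/[C:3](=[N:9]/[OH:1])[CH3:8]>>C#C[C:3]([N:9]=[O:1])=[CH2:8].[H][H]`. H8-H1 forms, while C8-H8 and O1-H1 break. C8-C3 rises to a double bond, C3-N9 drops to a single bond and N9-O1 rises to a double bond. The six atoms H8, C8, C3, N9, O1 and H1 form a ring at the transition state. Channel 2 is drawn as `C#C/C(C)=[N:9]/[OH:1]>>C#C[C+](C)[NH:9][O-:1]`. N9-H1 forms and O1-H1 breaks, and no further bond forms or breaks. The drawn product `C#C[C+](C)[NH:9][O-:1]` has a formal positive charge on the carbon bearing the alkyne and methyl groups, and a formal negative charge on O1.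

What would one expect from these drawings alone? The forecaster reasoned that channel 1 would demand two strong bonds stretched at once. It thought that the two hydrogens would have to meet in a demanding geometry. It judged that the transition state would gain little from the conjugation of the product. For channel 2 the forecaster argued that breaking one bond while forming another would be cheaper than breaking two. The forecaster expected that channel 2 would have the lower barrier and that a definite margin in energy would separate the two.

One convention comes first: barriers are counted from the reactant as the data set optimised it; unless something else is named they are given in electronic energy, in the gas phase, at ωB97X-D3/def2-TZVP. The energies at ωB97X-D3/def2-TZVP are those of the data set of Grambow, Pattanaik and Green; the set checked for each saddle point that the motion of the imaginary mode fits the bonds that change and reports no path followed down from any of them; bond orders, charges and any energy named at B3LYP-D3(BJ)/def2-SVP are ours, on the data set's geometries. The blind forecast that channel 2 would have the lower barrier holds: the barrier in electronic energy at ωB97X-D3/def2-TZVP in the gas phase (above the reactant as the data set optimised it) on channel 2, 55.4 kcal/mol, is lower than that on channel 1, 80.5 kcal/mol. As to the size of the gap, the blind forecast of 12.0 kcal/mol for the gap by which channel 2 would lie below the other, both barriers taken in electronic energy at ωB97X-D3/def2-TZVP in the gas phase (above the reactant as the data set optimised it), came out 13.1 kcal/mol too small.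

What do the two saddle points look like? To answer, the measure has to be fixed: by bond order is meant the Wiberg bond order in the IAO basis, by charge the IAO charge, at B3LYP-D3(BJ)/def2-SVP on the data set's geometries.

Take channel 1 and its three bonds to hydrogen. How far have they come? The three forming and breaking bonds have made 68% of their change in bond order on average at the transition state of channel 1. Is one of the two breaking bonds further along than the other? C8-H8 and O1-H1 are about equally far along at the transition state of channel 1. Which charges sit on the four atoms of those bonds? For the hydroxyl pair, the saddle point of channel 1 has 0.11 e on H1 at the transition state of channel 1 beside -0.29 e on O1. For the methyl pair, the same saddle point has 0.00 e on H8 beside -0.21 e on C8.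

Now channel 2, where H1 is the one atom that changes partners. How far have its two bonds come? The two forming and breaking bonds have made 68% of their change in bond order on average at the transition state of channel 2. Which charges sit on the three atoms of those bonds? The saddle point of channel 2 has 0.40 e on H1, -0.03 e on N9 and -0.52 e on O1.

With both saddle points described, the barriers can be put side by side once more. Channel 2 has the lower barrier of the two channels told here. By how much? The barrier in electronic energy at ωB97X-D3/def2-TZVP in the gas phase (above the reactant as the data set optimised it) of channel 2 lies 25.1 kcal/mol below that of channel 1. Do the two product sides differ as well? The reaction energy in electronic energy at ωB97X-D3/def2-TZVP in the gas phase (between the two sides as the data set optimised them) on channel 2, 6.4 kcal/mol, is lower than that on channel 1, 56.7 kcal/mol. Where do the saddle points stand between reactant and product? The transition state is late in both channels. And how does the synchronicity of the two compare? The synchronicity at the transition state of channel 1, 0.96, and that at the transition state of channel 2, 0.93, are about the same.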